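`[N-:6]=[N+:5]=[O:2].C1CC1[CH:9]=[CH2:1]>>C1CC1[C@@H:9]1[N:6]=[N:5][O:2][CH2:1]1`

`[N-:6]=[N+:5]=[O:2].C1CC([CH:9]=[CH2:1])C1>>C1CC([C@@H:9]2[N:6]=[N:5][O:2][CH2:1]2)C1`

As drawn, from left to right, either reaction is a 1,3-dipolar cycloaddition of nitrous oxide to an alkene.

One group is changed between the two structures: the cyclopropyl member carries a cyclopropyl group on C9, and the cyclobutyl member a cyclobutyl group on that atom. C9 is a reacting atom, so the group sits directly on an atom that gains a bond. The rest of the drawing is common to both members. Nitrous oxide is a chain of three atoms, N6, N5 and O2, with a formal negative charge on N6 and a formal positive charge on N5. Its partner is a terminal alkene: C1 is the methylene end, double-bonded to C9, and C9 bears one hydrogen and the ring. Two bonds form, O2-C1 and N6-C9. C1-C9 drops to a single bond, and O2-N5 drops to a single bond. Each product is a neutral five-membered ring of C1, O2, N5, N6 and C9, with a double bond between N6 and N5 and the carbocycle intact on C9.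

Gaps of 1.0 kcal/mol or less are left uncalled; no structure is optimised anew for the other kind of energy: geometries and harmonic frequencies are those of B3LYP-D3(BJ)/def2-SVP; the zero of both barriers is the separated molecules; the level B3LYP-D3(BJ)/def2-SVP and the gas phase apply to every barrier here; for the free energies every molecule counts as an ideal gas at 1 atm and 298.15 K; the free energy, unlike the electronic energy, counts that two separate molecules give up free motion to reach one saddle point.

For the cyclopropyl member the barrier in electronic energy is 24.8 kcal/mol, for the cyclobutyl member it is 23.3 kcal/mol; the cyclobutyl member's is the lower by 1.5 kcal/mol.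

In free energy the barrier is 36.5 kcal/mol for the cyclopropyl member and 35.2 kcal/mol for the cyclobutyl member; the gap is 1.3 kcal/mol, and the lower barrier is the cyclobutyl member's.

The change from electronic energy to free energy moves the cyclopropyl member's barrier by +11.7 kcal/mol and the cyclobutyl member's by +11.9 kcal/mol: the gap (the cyclobutyl member's barrier less the cyclopropyl member's) goes from -1.5 kcal/mol to -1.3 kcal/mol and so moves by 0.2 kcal/mol.

Over 214 counted pairs, made of 201 reactions of this class, the median size of a barrier's move is 12.1 kcal/mol, that of a gap's move 0.3 kcal/mol; 0.7 kcal/mol or less is the move of eight gaps in ten; where the gap is called in electronic energy, in 120 pairs, the order holds in free energy in 103, turns in none and is too close to call in 17; this pair is among those counted.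

If a further pair of this class is in question, the gap in electronic energy stands for the gap in free energy, give or take 0.7 kcal/mol in eight cases of ten; against a gap's 0.3 kcal/mol, a barrier's own median move is 12.1 kcal/mol: twice as much or more; none of these numbers says how accurate the harmonic treatment is.

Worked on this pair: a move of 0.2 kcal/mol, within the allowance of 0.7 kcal/mol; and the order stands: the lower barrier is the cyclobutyl member's in electronic energy and in free energy.

How often such an estimate holds was counted on some computed cases of the class; for further cases it may hold less often.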